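`[CuH:3]<-1<-2(<-[P](CCC[P:1]2(C)C)(C)C)<-[CH:5](CNC(N/N=C2\C(=O)Nc3c2cc(C)cc3)=S)=[CH2:4]1`

Some things hold on both sides of this step: two phosphorus atoms stay bonded to Cu3, P1 among them, and a propane chain still ties them into one chelate ring. The thiourea with its hydrazone and fused bicyclic lactam also comes through intact, and neither its sulfur nor its carbonyl oxygen has a bond to the metal. The change lies elsewhere on the metal: `[CuH:3]<-1<-2(<-[P](CCC[P:1]2(C)C)(C)C)<-[CH:5](CNC(N/N=C2\C(=O)Nc3c2cc(C)cc3)=S)=[CH2:4]1>>[Cu:3]<-1([C@H:5](CNC(N/N=C2/c3cc(ccc3NC2=O)C)=S)[CH3:4])<-[P](C)(CCC[P:1]1(C)C)C`. An arrow in the drawing shows a ligand atom that lends electrons to the metal, and arrows from neighbouring carbons stand for one side-on hold. At the start Cu3 carries bis(dimethylphosphino)propane, and the same metal also carries H3 and the terminal alkene C5-C4. The step is an insertion of an alkene into a copper-hydrogen bond that leaves copper on the inner carbon. As drawn, C4-H3 forms while Cu3-H3 and Cu3-C4 break. C4, a methylene group at the start, holds the former H3 as its third hydrogen at the end and has become a methyl group on C5, while C5 ends as a stereocentre bearing the thiourea chain. This is one step of the cycle, from a complex taken as formed. Which carbon of the alkene takes the metal? The drawing set the direction of addition, the calculation did not choose it, and the direction that puts Cu3 on C4 is not told here. Does the hydride reach the alkene ahead of every other group? Whether the hydride would take another group of the molecule first was not examined. The energies and structures were produced by OrbMol v2, which is a neural network potential; OrbMol v2 aims to copy ωB97M-V/def2-TZVPD, and a small network trained at this level on like steps corrected both geometries and energies. All three points were computed as singlets. Three points trace the shape of the step, beginning with the atoms that exchange partners. At the start Cu3-H3 is 1.59 Å, at the saddle point 1.60 Å. C4-H3 is 1.70 Å at the saddle and 1.09 Å at the end. Cu3-C4 runs from 2.14 Å through 2.07 Å in the transition state to 2.97 Å. The alkene carbons and the new metal-carbon bond follow. C5-C4 comes to 1.42 Å in the transition structure, against 1.36 Å at the start and 1.54 Å at the end. Cu3-C5 is 2.00 Å at the end. The chelate completes the picture. At the transition state Cu3-P1 is 2.27 Å, at the end 2.28 Å. Gas-phase electronic energy is meant, counted from the first minimum. The electronic profile passes through a saddle point 5.4 kcal/mol above the start. A single starting conformer stands behind the barrier. The second minimum sits 20.2 kcal/mol below the first. The electronic energies hold no zero-point energy, and a hydrogen moves in this step.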